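`[CH:6]#[N+:5][CH2-:3].C[N:4]=[CH2:1]>>C[N:4]1[CH2:3][N:5]=[CH:6][CH2:1]1`

`C[C:6]#[N+:5][CH2-:3].C[N:4]=[CH2:1]>>C[C:6]1=[N:5][CH2:3][N:4](C)[CH2:1]1`

One class holds both reactions shown: taken from left to right as drawn, either one is a 1,3-dipolar cycloaddition of a nitrile ylide to an imine.

The one change between the two structures is the group on C6: the hydrogen member carries a hydrogen atom there, the methyl member a methyl group. On the left-hand side of each reaction stand two molecules: the nitrile ylide, whose chain runs C6, N5, C3 with a positive charge on N5 and a negative charge on C3, and the imine, with its double bond between C1 and N4. The right-hand side of each is one uncharged molecule with a five-membered ring. Two new bonds close that ring: C6-C1 and C3-N4. C1-N4 drops to a single bond. The carbon-nitrogen triple bond of the ylide is a double bond in the ring. No pair of atoms bonded on the left-hand side comes apart. The changed group sits directly on C6 on both sides, an atom whose bonds change: on the left at the carbon end of the triple bond, on the right on the ring carbon double-bonded to N5 and joined to C1.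

Right-hand side less left-hand side, taken between the separate, relaxed molecules of the two sides: that is either member's reaction energy; the four numbers rest on the structures optimised in the gas phase; lower means further towards the negative; at 1.0 kcal/mol or less apart, two reaction energies are too close to call; what is compared throughout is the electronic reaction energy at B3LYP-D3(BJ)/def2-SVP.

In the gas phase the hydrogen member shows a reaction energy of -62.7 kcal/mol, the methyl member one of -64.6 kcal/mol; the difference comes to 1.9 kcal/mol, and the lower value belongs to the methyl member.

Taken in a conductor-like polarizable continuum model of toluene, the reaction energy is -61.8 kcal/mol in the hydrogen member's case and -63.9 kcal/mol in the methyl member's: the methyl member is lower in reaction energy by 2.1 kcal/mol.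

On paper, the methyl member's reaction forwards and the hydrogen member's backwards add up to an exchange, whose energy is the methyl member's reaction energy less the hydrogen member's.

The shifts from the gas phase to the conductor-like model of toluene are +0.9 kcal/mol (the hydrogen member) and +0.7 kcal/mol (the methyl member); the difference was -1.9 kcal/mol and becomes -2.1 kcal/mol: a change of 0.2 kcal/mol.

In this class, where 41 pairs of 41 reactions are counted, by size, reaction energies shift by 0.9 kcal/mol in the median and differences change by 0.2 kcal/mol; eight in ten differences change by no more than 0.3 kcal/mol; a lower member can be named in the gas phase in 35 pairs: in the conductor-like model of toluene the same member is lower in 35, the other in none, and the call is too close in none; this pair is one of the pairs counted for the class.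

In the case of one more pair from this class, estimate the difference in the conductor-like model of toluene by the one in the gas phase; eight times out of ten the two lie within 0.3 kcal/mol; of the 35 ranked pairs the ranking survives in 35; single reaction energies are shifted at least twice as much, 0.9 kcal/mol against 0.2 kcal/mol in the median; agreement between the two settings is counted; the accuracy of the continuum model is a separate matter.

Carried over unchanged, this pair's difference would be off by 0.2 kcal/mol, within the 0.3 kcal/mol allowed; the methyl member stays the lower member, in the gas phase and in the conductor-like model of toluene.

How often such an estimate holds was counted on some computed cases of the class; for further cases it may hold less often.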